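`N[C:7](N)=[NH:8].C[CH:5](O)[OH:9]`

On C7 of one molecule sit two amino groups beside the double bond to N8, and on C5 of its partner sit a methyl group, a hydroxyl group, H5 and the hydroxyl oxygen O9 with its H9: `N[C:7](N)=[NH:8].C[CH:5](O)[OH:9]>>C[C:5](O)=[O:9].N[CH:7](N)[NH2:8]`. A class here gathers steps in which the same bonds change; in this step a carbon-hydrogen bond forms, a hydrogen-nitrogen bond forms, a carbon-hydrogen bond breaks, a hydrogen-oxygen bond breaks, a carbon-oxygen single bond becomes a double bond and a carbon-nitrogen double bond becomes a single bond; its fellow members are steps that start from two molecules, from a public data set, recomputed here. Of a structure only the changing bonds, and which of them have an atom in common, decide on membership; 8 non-hydrogen atoms is the largest member's size.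

The molecule with C7 is guanidine, and N8 is its imine nitrogen, carrying one hydrogen as drawn. Its partner is the hydrate of acetaldehyde, a carbon with two hydroxyl groups, and H5 is the one hydrogen on that carbon. Two hydrogens change molecule. H5 leaves C5 for C7, so H5-C5 breaks and C7-H5 forms. H9 leaves O9 for N8, so H9-O9 breaks and N8-H9 forms. The two atoms that give up a hydrogen, C5 and O9, are bonded to each other, and so are the two that take one up, C7 and N8. C5-O9 rises to a double bond, and C7-N8 drops to a single bond. At the saddle point the reacting atoms C5, H5, C7, N8, H9 and O9 form a ring of six atoms. Acetic acid comes out with O9 as the carbonyl oxygen on C5, and triaminomethane with the former H5 on C7 and N8 as an amino nitrogen bearing the former H9.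

Gas phase, electronic energies, barriers from the separated molecules; the geometries come from B3LYP-D3(BJ)/def2-SVP. This step's barrier reads 18.7 kcal/mol at B3LYP-D3(BJ)/def2-SVP and 29.9 kcal/mol at ωB97M-V/def2-TZVP, a move by +11.2 kcal/mol. In its class, 31 steps computed alike, the same change comes to +10.7 kcal/mol in the median and to between +9.0 kcal/mol and +11.2 kcal/mol in eight of ten: this step lies at the upper edge of that span. What to allow for on a next step of this class computed alike: 1.7 kcal/mol around the barrier at B3LYP-D3(BJ)/def2-SVP with the class's median added, as in eight of ten or more of these steps. For this step the sum of 18.7 kcal/mol and the median is 29.4 kcal/mol; the barrier at ωB97M-V/def2-TZVP is 29.9 kcal/mol, 0.5 kcal/mol away, within the allowance; without the median the distance is 11.2 kcal/mol. The 31 steps counted include this step.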